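Start with the groups next to the metal, then take your question of how steep this step is, for this ruthenium complex and its thiophene ketone partner: `CSc1sc(-c2cncs2)c2c1[C:2](=[O:4])CC(C)(C)C2.[RuH:3]1<-2<-3<-4<-5<-6(<-[cH]7[c]6(C)[cH]2[cH]5[c]3(C(C)C)[cH]74)<-[NH2:5]CC[N]1S(c1ccc(cc1)C)(=O)=O>>CSc1sc(-c2cncs2)c2c1[C@H:2]([OH:4])CC(C)(C)C2.[Ru:3]<-1<-2<-3<-4<-56([N](CC[NH:5]6)S(=O)(c6ccc(C)cc6)=O)<-[cH]6[cH]5[c]1([cH]2[cH]3[c]46C(C)C)C`. Arrows mark ligand atoms that lend electrons to the metal, and arrows from neighbouring carbons stand for one side-on hold. In the starting complex Ru3 bears cymene and a tosylated ethylenediamine. Ru3 holds the hydride H3 and the amine nitrogen N5, and N5 holds H5. The partner's carbonyl carbon C2 lies in a ring fused to a thiophene, and that ring carries a gem-dimethyl group. The thiophene bears a methylthio group on the carbon next to the one bonded to C2, and it carries a thiazole as well. What happens here is the reduction of a carbonyl group by a ruthenium hydride and the amine bound beside it. As the drawing has it, C2-H3 and O4-H5 form, and Ru3-H3 and N5-H5 break. The two drawn molecules lie together as one complex at the start and at the end. Behind the energies and structures stands OrbMol v2, which is a neural network potential. In the arrangement computed, the aromatic ring on C2 faces the ring ligand of Ru3.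

The forecaster saw the drawing, the kind of step, the method and a note on the starting form, but no number. The forecaster judged that H3 would pass to C2 as hydride and H5 to O4 as proton in one uneven motion, with the hydride leading and the proton lagging. It reasoned that the tosyl group made H5 more acidic and the hydride a little less eager, while stabilising the amido form. It judged the carbonyl a poor acceptor, conjugated with an electron-rich thiophene and crowded by the methylthio group, and it expected a barrier above that of a simple aryl ketone. It set the gem-dimethyl group aside as remote from C2. It reasoned that the contact between the aromatic ring on C2 and the cymene offset part of the penalty, leaving a modest barrier from a hydrogen-bonded start. It expected the lost conjugation and the lost metal-hydride bond to leave the product uphill, with some hydrogen bonding kept. It reasoned that an uphill step implied a moderately late saddle point, with the new carbon-hydrogen contact still well stretched and the metal keeping its hold on the migrating hydrogen.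

How steep is the step, then? OrbMol v2 aims to copy ωB97M-V/def2-TZVPD; a small network taught at that level on similar steps corrected its electronic energies. The electronic energies contain no zero-point energy, and a hydrogen moves in this step. Barriers are counted from the starting form, in gas-phase electronic energy. The path passes through a saddle point 21.1 kcal/mol above the start. One arrangement and conformer of the partners was followed, and a lower one is not ruled out. On the barrier the forecaster offered 11.0 kcal/mol, which is 10.1 kcal/mol too low. The step ends 13.2 kcal/mol above its start, which leaves 7.9 kcal/mol for the reverse step. On end minus start the forecaster gave 6.0 kcal/mol, which is 7.2 kcal/mol too low.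

Now turn to the shape of that saddle point. At the transition state the hydride lies nearer to carbon than to the metal but still bridges both, and the proton is on the move. C2-H3 stands at 1.22 Å at the top. The guess for C2-H3 at the saddle, 1.55 Å, proved 0.33 Å too long. Ru3-H3 is 1.88 Å at the top. For Ru3-H3 at the transition state the guess stood at 1.72 Å, 0.16 Å too short. O4-H5 comes to 1.31 Å at the top, and at the top N5-H5 comes to 1.19 Å. The angle Ru3-H3-C2 measures 152° at the top, and the angle N5-H5-O4 is 165° at the top. At the top O4-C2 reads 1.34 Å, and Ru3-N5 is 2.09 Å at the top. No bond lengths are given for the start and the end, as too few were checked. The path runs through to the alcohol, and it is less sure that no ion pair, with the hydride alone moved, lies on the way behind a saddle point of its own. Only this one step of the cycle was computed.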